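In `O=[CH:3][C:5]1([CH:1]=[O:4])CC1` two formyl groups sit on one ring carbon, C5, which bears no hydrogen. The step as drawn is `O=[CH:3][C:5]1([CH:1]=[O:4])CC1>>O=[CH:3][O:4][CH:1]=[C:5]1CC1`. By its class are meant the steps of two public data sets, computed anew, that share its pattern of bonds formed, broken and changed in order between the same elements.

The reactant is a cyclopropane with both aldehyde groups on the same carbon. C5 is bonded to four carbons: the formyl carbons C1 and C3 and the two methylene carbons of the ring. Those two methylene carbons are joined to each other and close a ring of three carbons with C5; they carry no labels, and no bond to either of them changes in this step. Each formyl carbon bears one hydrogen and one doubly bonded oxygen. The oxygen on C1 is O4, and the oxygen on C3 has no label. As drawn, the two formyl groups are alike, and the labels alone tell them apart. No formal charge is drawn on any atom, and one molecule gives one molecule.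

Four bonds change. The C5-C3 bond breaks, and a new bond, O4-C3, forms, so C3 exchanges C5 for O4 as its partner and the new bond joins atoms of the two formyl groups. The C1-C5 bond rises to a double bond, and the O4-C1 bond drops to a single bond. At the saddle point the reacting atoms C1, C3, O4 and C5 form a ring of four atoms. What is new in `O=[CH:3][O:4][CH:1]=[C:5]1CC1` is the ester linkage through O4 and a double bond from the ring carbon C5 out to C1: the product is the formate ester of an enol, with the cyclopropane ring intact.

Barriers from the minimum at the reactant end of the path, in electronic energy, in the gas phase, on geometries optimised at B3LYP-D3(BJ)/def2-SVP. At B3LYP/def2-SVP this step's barrier is 56.7 kcal/mol, at B3LYP-D3(BJ)/def2-SVP 57.3 kcal/mol: a move by +0.6 kcal/mol. That move has a median of +0.3 kcal/mol in its class (241 steps computed alike) and runs from -0.4 kcal/mol to +0.7 kcal/mol in eight of ten: this step lies inside that span. The class's median move, +0.3 kcal/mol, is small: what counts on a next step of this class computed alike is the allowance: the barrier at B3LYP/def2-SVP with the median added came within 0.7 kcal/mol of the barrier at B3LYP-D3(BJ)/def2-SVP in eight of ten or more of these steps. This step's own sum, 57.0 kcal/mol, misses its barrier at B3LYP-D3(BJ)/def2-SVP by 0.3 kcal/mol: within the allowance; taken as it is, the barrier at B3LYP/def2-SVP misses that at B3LYP-D3(BJ)/def2-SVP by 0.6 kcal/mol; this step is one of the 241 steps counted.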